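Start with what hangs on the reacting carbons in `CC(=O)/[C:5](=[CH:2]/[CH:4]=[CH2:6])[CH:8]=[CH2:1]>>CC(=O)[C:5]1=[CH:8][CH2:1][CH2:6][CH:4]=[CH:2]1`. C5 carries the acetyl group, joined through its carbonyl carbon, and that is the one substituent on the chain: C2, C4 and C8 each bear one hydrogen, and C1 and C6 are methylene ends with two hydrogens each. As drawn, from left to right, this step is a 6 pi electrocyclic ring closure.

Reading along the chain, the reactant is an open triene of six carbons. C1 is double-bonded to C8, C8 is singly bonded to C5, C5 is double-bonded to C2, C2 is singly bonded to C4, and C4 is double-bonded to C6. The acetyl group therefore stands on the central double bond, two bonds from the methylene end C1 and three bonds from the methylene end C6. That central double bond is drawn cis: C4 and C8 stand on the same side of it.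

In the step, C6-C1 forms, joining the two methylene ends. Of the three drawn double bonds, C8-C1 drops to a single bond, C6-C4 drops to a single bond, and C2-C5 drops to a single bond. Of the drawn single bonds, C4-C2 rises to a double bond and C5-C8 rises to a double bond. No hydrogen moves, and the carbon-oxygen double bond of the acetyl group is drawn the same on both sides.

The product is a ring of six carbons with two neighbouring double bonds. C1 and C6 now stand as adjoining ring methylene groups, and C5 bears the acetyl group on a ring double bond.

Electronic energies in the gas phase, barriers from the reactant at its lowest located minimum; both levels on geometries from B3LYP-D3(BJ)/def2-SVP. Between M06-2X/def2-TZVP and ωB97M-V/def2-TZVP this step's barrier moves by +0.1 kcal/mol: from 26.1 kcal/mol to 26.2 kcal/mol. That move has a median of -0.4 kcal/mol in its class (171 steps computed alike) and runs from -1.0 kcal/mol to +0.2 kcal/mol in eight of ten: this step lies inside that span. A small median move, -0.4 kcal/mol: on a next step of this class computed alike allow for 0.6 kcal/mol around the barrier at M06-2X/def2-TZVP with the median added: so near the sum came to the barrier at ωB97M-V/def2-TZVP in eight of ten or more of these steps. For this step too the sum came within the allowance: 25.7 kcal/mol, 0.5 kcal/mol from its barrier at ωB97M-V/def2-TZVP.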